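Student: When `C=CC(=C)C` meets `C=CC(=O)C(F)(F)F`, how many ways can the two join, and what separates those ways?

Tutor: The same two starting structures stand at the head of four paths, and these differ in which carbon pairs with which and in the name of the transition state's shape. Label the carbons as `C[C:7]([CH:8]=[CH2:4])=[CH2:9]` and `O=C(C(F)(F)F)[CH:2]=[CH2:6]`. In the first molecule the chain C4, C8, C7, C9 holds two double bonds, C4-C8 and C7-C9, and a methyl group stands on C7. In the second, C2 and C6 share a double bond; C2 carries the carbonyl group with its trifluoromethyl group, and C6 is a methylene end.

Now the fork. The meta paths join C4 to C6 and C9 to C2: C4-C6 and C9-C2 form. The para paths join C4 to C2 and C9 to C6: C4-C2 and C9-C6 form. On all four, C8-C7 rises to a double bond, C4-C8 drops to a single bond, C7-C9 drops to a single bond, and the bond between C2 and C6 drops to a single bond as well. Each product is a six-membered ring. The endo meta path ends at `CC1=CCC[C@@H](C(=O)C(F)(F)F)C1`, the exo meta path at `CC1=CCC[C@H](C(=O)C(F)(F)F)C1`, and both para paths at `CC1=CC[C@@H](C(=O)C(F)(F)F)CC1`. The meta products are drawn as mirror images, but the hand is arbitrary: each path gives both enantiomers of its product. Each way of pairing the carbons then goes by two names, endo and exo. At every transition state the reacting atoms form a ring of six atoms, and the carbonyl group is s-cis to the C2-C6 double bond.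

We need one term for what comes next: by bond order is meant the Wiberg bond order in the IAO basis, at B3LYP-D3(BJ)/def2-SVP. Three questions are open. How far has each new bond come at each transition state? How high is each barrier? Do the names meta and para, or endo and exo, separate those barriers?

Start with the endo meta path, whose transition state has 2.01 Å for C4-C6 and 2.70 Å for C9-C2 at the transition state of the endo meta path. C4-C6 has made 48% of its change in bond order, and C9-C2 has made 16% of its change in bond order.

The exo meta path comes next, with 2.04 Å for C4-C6 and 2.57 Å for C9-C2 at the transition state of the exo meta path. C4-C6 has made 47% of its change in bond order, and C9-C2 has made 23% of its change in bond order.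

Turn to the endo para path, with 2.73 Å for C4-C2 and 2.05 Å for C9-C6 at the transition state of the endo para path. C4-C2 has made 14% of its change in bond order, and C9-C6 has made 45% of its change in bond order.

Then the exo para path, with 2.65 Å for C4-C2 and 2.03 Å for C9-C6 at the transition state of the exo para path. C4-C2 has made 20% of its change in bond order, and C9-C6 has made 48% of its change in bond order.

Now the heights. The level is ωB97M-V/def2-TZVP//B3LYP-D3(BJ)/def2-SVP in the gas phase and the energies are given in electronic energy, unless something else is named; a barrier is counted from the separated molecules. In rising order of the barrier in electronic energy above the separated molecules at ωB97M-V/def2-TZVP//B3LYP-D3(BJ)/def2-SVP in the gas phase: the endo para path, 11.1 kcal/mol, and the endo meta path, 11.4 kcal/mol, about the same; the exo para path, 14.2 kcal/mol, and the exo meta path, 15.2 kcal/mol, about the same.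

Look at the two endo paths: the barrier in electronic energy above the separated molecules at ωB97M-V/def2-TZVP//B3LYP-D3(BJ)/def2-SVP in the gas phase of the endo para path and that of the endo meta path lie 0.3 kcal/mol apart, which counts as about the same. The endo para path and the endo meta path lie too close to name a winner.

Now set each exo path beside the endo para path. For the exo para path, the barrier in electronic energy above the separated molecules at ωB97M-V/def2-TZVP//B3LYP-D3(BJ)/def2-SVP in the gas phase of the endo para path lies 3.1 kcal/mol below that of the exo para path. For the exo meta path, the barrier in electronic energy above the separated molecules at ωB97M-V/def2-TZVP//B3LYP-D3(BJ)/def2-SVP in the gas phase of the endo para path lies 4.1 kcal/mol below that of the exo meta path.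

What sets the four transition states apart in their bonds? Take the meta pair: at the transition state of the endo meta path, C9-C2 is less advanced than C4-C6, and C4-C6 is further along than C9-C2 at the transition state of the exo meta path. Take the para pair: C9-C6 is further along than C4-C2 at the transition state of the endo para path, and C9-C6 is further along than C4-C2 at the transition state of the exo para path.

And where along the way do these structures stand? In the calculation, the transition state is early in all four paths.

What about the reaction energies? In rising order of the reaction energy in electronic energy between the separate, relaxed molecules of the two sides at ωB97M-V/def2-TZVP//B3LYP-D3(BJ)/def2-SVP in the gas phase: the endo para path, -47.3 kcal/mol, and the exo para path, -47.3 kcal/mol, and the endo meta path, -47.2 kcal/mol, and the exo meta path, -47.2 kcal/mol, about the same.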